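`COC(=O)c1ccc([C@@H:4]2[CH:6]=[CH:8][CH2:5][O:7][S@@:1]2=O)cc1`

How much does the barrier of a step like this one depend on the kind of calculation, and what do I allow for on a next step of its class?

Let us start with the drawing, where a benzene ring carrying a methyl ester group stands on C4, and C4 has S1 and the alkene carbon C6 as its neighbours in the ring: `COC(=O)c1ccc([C@@H:4]2[CH:6]=[CH:8][CH2:5][O:7][S@@:1]2=O)cc1>>COC(=O)c1ccc(/[CH:4]=[CH:6]\[CH:8]=[CH2:5])cc1.O=[S:1]=[O:7]`.

As drawn, from left to right, this step is a retro-hetero-Diels-Alder loss of sulfur dioxide from a sultine to a diene.

Take the reactant, the sultine, around its ring. The ring has six atoms, in the order S1, C4, C6, C8, C5, O7, and S1 is bonded to both C4 and O7. C4 bears one hydrogen and the benzene ring, whose methyl ester group stands para to C4. C6 and C8 each bear one hydrogen and share the carbon-carbon double bond of the ring. C5 is a methylene group between C8 and O7. S1 carries a second oxygen outside the ring, joined to it by a double bond, and both C4 and S1 are drawn as stereocentres.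

The other side of the arrow holds two molecules, a diene and sulfur dioxide. Two bonds break: C4-S1 and C5-O7. C4-C6 rises to a double bond, C8-C5 rises to a double bond, C6-C8 drops to a single bond, and O7-S1 rises to a double bond. In the new diene, C4 bears its hydrogen and the benzene ring, C5 is a terminal methylene group, and the benzene ring and C8 stand on the same side of C4-C6 as drawn. S1 now bears O7 and its second oxygen by double bonds.

The geometries come from B3LYP-D3(BJ)/def2-SVP; the barriers, electronic energies in the gas phase, count from the reactant at its lowest located minimum. This step's numbers are for its exo transition state.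

This step's barrier is 22.4 kcal/mol at B3LYP-D3(BJ)/def2-SVP and 19.5 kcal/mol at B3LYP-D3(BJ)/def2-TZVP: it moves by -2.9 kcal/mol.

Among the 82 steps of its class computed alike the median move is -4.6 kcal/mol; between -5.3 kcal/mol and -3.2 kcal/mol lie eight of ten: this step lies over the upper end of that span.

For a next step of this class computed alike: add the class's median to the barrier at B3LYP-D3(BJ)/def2-SVP and allow for 1.4 kcal/mol: in eight of ten or more of these steps the sum lay that near the barrier at B3LYP-D3(BJ)/def2-TZVP.

On this step itself 22.4 kcal/mol with the median added gives 17.8 kcal/mol, 1.7 kcal/mol from the 19.5 kcal/mol at B3LYP-D3(BJ)/def2-TZVP: outside that allowance; with nothing added the two barriers lie 2.9 kcal/mol apart; this step is itself among the 82 steps counted. With the geometries unchanged, a better level, ωB97M-V/def2-TZVP, gives this step a barrier of 31.7 kcal/mol.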